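In the substrate of `c1(oc(nn1)SCc1cn[c:3](cc1)[Cl:1])-c1c(cccc1)Cl.c1ccc[c:2](c1)[O-:9]>>[Cl-:1].c1(SCc2cc[c:3]([O:9][c:2]3ccccc3)nc2)nnc(-c2ccccc2Cl)o1`, C3 bears Cl1 and stands next to the ring nitrogen of a six-membered ring. Across that ring from C3 sits a methylene group, joined through sulfur to a five-membered ring of two nitrogens, one oxygen and two carbons; that ring carries a chlorinated benzene ring. In the phenoxide, O9 bears the negative charge and is bonded to C2 of a benzene ring. The step is an attack by an anionic nucleophile on an aromatic carbon that bears a halogen. C3-O9 forms and Cl1-C3 breaks, and Cl1 leaves as chloride.

The forecaster reasoned that the ring nitrogen would take up the charge building in the ring as the oxygen adds. It expected one concerted transition state, with at most a very shallow adduct. Phenoxide was thought to be a weak, delocalized oxygen nucleophile. The forecaster reasoned that the anion would have to give up contacts with the substrate's hydrogens to reach the attacking geometry. It argued that the charge would be more concentrated before the attack than at the saddle point, and that this should add to the barrier. The forecaster expected the carbon-oxygen bond to be substantially formed at the transition state but long beyond a normal aryl ether length. The carbon-chlorine bond was expected to stretch beyond its normal length, since chloride should leave in the same event.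

The calculation finds Cl1-C3 at 1.75 Å at the reactant end of the path. The optimised saddle point has a C3-O9 separation of 1.81 Å and Cl1-C3 at 1.80 Å in the transition structure. The guess of 1.82 Å for C3-O9 lay 0.01 Å too long. The forecast of 2.12 Å for Cl1-C3 lay 0.32 Å too long. The charges and the Wiberg bond orders stem from GFN2-xTB. The saddle point carries a bond order of 0.46 for C3-O9 at the transition state beside a bond order of 0.88 for Cl1-C3. Between O9 and its benzene ring, the same structure has a bond order of 1.18 for C2-O9. Which partner gives electrons? The phenoxide has given up charge at the saddle point, and the substrate has taken up charge at the saddle point.

How high is the step? Geometries and energies rest on OrbMol v2 (a neural network potential). Barriers start from the partners' complex, as gas-phase free energy (298 K and 1 atm, Grimme's treatment of low modes), if nothing else is said. For this attack on C3, the computed figure is a barrier of 20.5 kcal/mol. The blind forecast of 23.0 kcal/mol for the barrier ended up 2.5 kcal/mol too high. On the product side, the calculation arrives at a reaction energy that comes to -21.1 kcal/mol from start to end of the path, with the products still together as one complex. A single starting conformer stands behind the barrier. The potential mimics ωB97M-V in def2-TZVPD. A shift fitted to DFT on like steps lowered the energy of the saddle point by three tenths of a kcal/mol.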